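How do I read this step from its structures, and what should I allow for in the barrier on a next step of the same class?

Start with the groups on the reacting atoms, as the reaction is drawn: `C[C@H](c1c(F)c(F)c(F)c(F)c1F)[CH:1]=[O+:2][BH3-:6]>>C[C@H](c1c(F)c(F)c(F)c(F)c1F)[CH2:1][O:2][BH2:6]`. C1 is a carbonyl carbon that carries one hydrogen and is joined to a neighbouring stereocentre carbon. O2 is doubly bonded to C1 and singly bonded to B6, and it bears a formal positive charge. B6 bears a formal negative charge and holds three hydrogens, H6 among them. As drawn, from left to right, this step is a hydride shift from boron to carbon in the Lewis adduct of a borane and a carbonyl compound.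

Now take the account atom by atom. The stereocentre carbon next to C1 carries a hydrogen, a methyl group and a pentafluorophenyl group. That ring has six carbons: five carry fluorine, and the sixth is joined to the stereocentre. The stereocentre, the methyl group and the ring are drawn alike on both sides of the arrow.

The changes lie in the other part of the molecule. B6-H6 breaks and H6-C1 forms, and in the same step C1-O2 drops to a single bond. B6 and C1 are both bonded to O2, so the two atoms that give up and receive H6 share one neighbour. B6-O2 is drawn as a single bond on both sides.

The product is `[BH2:6][O:2][CH2:1][C@H](C)c1c(F)c(F)c(F)c(F)c1F`, and the drawing carries formal charges on neither O2 nor B6. What is new is the H6-C1 bond: C1 now bears two hydrogens, O2 is singly bonded to C1 and B6, and B6 holds O2 and two hydrogens.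

On geometries from B3LYP-D3(BJ)/def2-SVP throughout: electronic energies in the gas phase, with barriers from the reactant at its lowest located minimum. At B3LYP-D3(BJ)/def2-SVP this step's barrier is 14.8 kcal/mol, at B3LYP-D3(BJ)/def2-TZVP 14.4 kcal/mol: a move by -0.4 kcal/mol. For that change the class's median is -0.8 kcal/mol over 120 steps computed alike; eight of ten lie between -1.4 kcal/mol and -0.3 kcal/mol; this step lies inside that span. For a next step of this class computed alike: add the class's median to the barrier at B3LYP-D3(BJ)/def2-SVP and allow for 0.6 kcal/mol: in eight of ten or more of these steps the sum lay that near the barrier at B3LYP-D3(BJ)/def2-TZVP. For this step the sum is 14.0 kcal/mol and the barrier at B3LYP-D3(BJ)/def2-TZVP 14.4 kcal/mol: 0.4 kcal/mol apart, within the allowance; taken as it is, the barrier at B3LYP-D3(BJ)/def2-SVP misses that at B3LYP-D3(BJ)/def2-TZVP by 0.4 kcal/mol; this step is one of the 120 steps counted.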